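`CC(=O)N(N)[CH:9](N)[OH:4]`

A four-membered ring of reacting atoms: the forecaster thought of that before anything else. I retell its reasoning, then I check it.

The forecaster pictured H9 departing like a hydride and H4 departing like a proton, and it reasoned that the two would meet while the carbon-oxygen bond tightens. The forecaster argued that four atoms squeezed into so small a ring should cost a great deal of energy. It expected small angles at both hydrogens. It thought that the new bond between the hydrogens would have to grow while the old bonds were largely intact.

Then the softening. The forecaster reasoned that the two nitrogens on C9 would push their lone pairs toward the carbon, so that H9 should be more hydridic. It expected the same nitrogens to steady any positive character on C9. The forecaster judged that the acetyl group would claim part of one nitrogen's lone pair, so that only the amino group should give in full. The barrier was therefore expected to be eased by these groups but to remain a heavy one.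

On geometry, the forecaster expected C9-H9 to be stretched but not broken. It expected H4-H9 to be close to its final length. From those two thoughts the forecaster concluded that the transition state would be central.

Now I read the structures myself. The reactant is `CC(=O)N(N)[CH:9](N)[OH:4]`. C9 carries H9, the hydroxyl oxygen O4, an amino group and the hydrazide nitrogen. O4 carries H4. The products are `CC(=O)N(N)[C:9](N)=[O:4]` and `[H][H]`. C9-H9 breaks. O4-H4 breaks. H4-H9 forms. C9-O4 rises to a double bond. The ring is C9, H9, H4, O4. Four atoms. Good.

Geometry next. How long are the changing bonds at the saddle point? The calculation gives lengths of 1.30 Å for H4-H9 and 1.97 Å for C9-H9 and 1.08 Å for O4-H4 at the transition state.

I want bond orders and charges too, and a word on what they are: the charges are IAO charges and the bond orders are of Wiberg's kind, in the IAO basis, at B3LYP-D3(BJ)/def2-SVP on the data set's geometries. The calculation gives a C9-H9 bond order of 0.20 at the transition state and an H4-H9 bond order of 0.27. On how far each has come: C9-H9 stands at 78% of its change in bond order, and H4-H9 stands at 27% of its change in bond order. For the third bond, O4-H4 stands at 39% of its change in bond order. The carbonyl bond shows a C9-O4 bond order of 1.10. Over the set, on average the three forming and breaking bonds stand at 48% of their change in bond order.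

What do the two hydrogens carry? The calculation gives a charge of -0.49 e on H9 and a charge of 0.29 e on H4. Beside them stand a charge of 0.53 e on C9 and a charge of -0.56 e on O4.

Now the energies. The convention comes before them: the level is B3LYP-D3/TZVP in the gas phase and the energies are given in electronic energy, unless something else is named; a barrier is counted from the reactant as the data set optimised it on its own. The energies are the RGD1 data set's own, at B3LYP-D3/TZVP; the set assigned the saddle point to this reaction with a trained classifier and reports no path followed from it at a DFT level; bond orders and charges are ours, at B3LYP-D3(BJ)/def2-SVP on the data set's geometries. The calculation gives a barrier of 68.1 kcal/mol in electronic energy at B3LYP-D3/TZVP in the gas phase (above the reactant as the data set optimised it on its own). For the balance of the two sides it gives a reaction energy in electronic energy at B3LYP-D3/TZVP in the gas phase (between the molecules of the two sides, each as the data set optimised it on its own) that comes to -2.4 kcal/mol. For the way back it gives a reverse barrier of 70.5 kcal/mol in electronic energy at B3LYP-D3/TZVP in the gas phase (above the separate products, each as the data set optimised it on its own).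

Verdicts, item by item. On the barrier: the blind forecast of 70.0 kcal/mol for the barrier in electronic energy at B3LYP-D3/TZVP in the gas phase (above the reactant as the data set optimised it on its own) was 1.9 kcal/mol too high, which counts as a hit. On the new bond between the hydrogens: the blind forecast of 1.05 Å for H4-H9 at the transition state was 0.25 Å too short. On the bond from carbon to hydrogen: the forecast of 1.55 Å for C9-H9 was 0.42 Å too short. On the position of the saddle point: the blind forecast that the transition state would be central holds: this is a central transition state.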